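The question is what the transition state of the reaction `CO[C:4]1=[CH:1][CH:7]=[CH:5]CC1.O=C[C:2]#[C:8]c1ccccc1>>CO[C@:4]12CC[C@H:5]([CH:7]=[CH:1]1)[C:8](c1ccccc1)=[C:2]2C=O` looks like, how long its two forming bonds are there, and how high its barrier stands.

On seeing the structures the forecaster thought that the six-membered ring should lock the diene unit in its reactive shape. Partner A is `CO[C:4]1=[CH:1][CH:7]=[CH:5]CC1`, which bears C1, C4, C5 and C7, and partner B is `O=C[C:2]#[C:8]c1ccccc1`, which bears C2 and C8. In partner A the ring runs from C4 to C1, from C1 to C7 and from C7 to C5, and two methylene groups lead from C5 back to C4. The methoxy group stands on C4. In partner B the aldehyde group stands on C2 and the phenyl group stands on C8. Two new bonds must form, C4-C2 and C5-C8. C4-C1 and C7-C5 each drop to a single bond, C1-C7 rises to a double bond, and the triple bond C2-C8 becomes a double bond.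

The forecaster reasoned that the methoxy group should raise the filled frontier orbital of the diene most strongly at the remote end, C5. It argued that the aldehyde group should lower the empty frontier orbital of the alkyne and concentrate it on C8. Matching the largest coefficients, the forecaster inferred that C5 and C8 should pair up as the strongly bonding end. C4 and C2 were expected to trail them. The forecaster concluded that C5-C8 should be the shorter of the forming bonds at the transition state, and that C4-C2 should be considerably longer. The forecaster reasoned that turning two pi bonds into two sigma bonds should make the reaction strongly exothermic, and it inferred from this that the transition state should be early. The forecaster assumed that the preorganised diene and the good orbital pairing should ease the reaction, and it judged an alkyne to be somewhat less reactive than a comparable alkene.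

As drawn, from left to right, this step is a Diels-Alder reaction with an alkyne as the dienophile.

Turning an acyl group about its bond to the alkyne carbon can give more than one saddle point, and only one of them is given here, so its barrier is not shown to be the lowest; a check of eight reactions of amide, aldehyde, trifluoromethyl ketone and diester alkynes (b3lyp-d3bj with def2-svp, up to five starts each) found two to four, the two lowest about the same in height on six, close on two.

At the transition state the reacting atoms C4, C1, C7, C5, C8 and C2 form a ring of six atoms. How far apart do the bonding carbons stand there? The optimised saddle point has C5-C8 measuring 2.01 Å at the transition state. The forecast of 2.15 Å for C5-C8 turned out 0.14 Å too long, which counts as a hit. The opposite end of the ring has C4-C2 measuring 2.70 Å. The forecast of 2.50 Å for C4-C2 turned out 0.20 Å too short. For scale, the path ends with C5-C8 measuring 1.52 Å at the product end of the path and C4-C2 measuring 1.54 Å.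

How far have the bonds come at the saddle point? Here the charges are IAO charges and the bond orders are of Wiberg's kind, in the IAO basis, at B3LYP-D3(BJ)/def2-SVP. The two new links appear as C5-C8 with a bond order of 0.44 at the transition state and C4-C2 with a bond order of 0.12. Within the former diene the same structure has C1-C7 with a bond order of 1.35, C4-C1 with a bond order of 1.44 and C7-C5 with a bond order of 1.39. The alkyne unit has C2-C8 with a bond order of 2.25. C5-C8 stands at 45% of its change in bond order, and C4-C2 stands at 13% of its change in bond order. The two forming bonds have made 29% of their change in bond order on average. The blind forecast that the transition state would be early holds: this is an early transition state. The path has a single stage, and along the path C5-C8 changes before C4-C2. Between the partners, partner A has given up 0.29 e of charge at the transition state, and partner B has taken up 0.29 e of charge at the transition state.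

Energies come next, and for them unless something else is named, barriers are counted from the separated molecules and given in enthalpy, in the gas phase, at M06-2X/def2-TZVP//B3LYP-D3(BJ)/def2-SVP. What does it cost to bring the partners into this geometry? In the calculation, the 16.7 kcal/mol of electronic energy to distort partner A, the 17.5 kcal/mol of electronic energy to distort partner B and the electronic interaction energy of -22.9 kcal/mol between them add up to the barrier of 11.3 kcal/mol in electronic energy above the separated molecules at B3LYP-D3(BJ)/def2-SVP in the gas phase. What is the energy of the whole step? The two sides differ by a reaction energy of -37.1 kcal/mol at M06-2X/def2-TZVP//B3LYP-D3(BJ)/def2-SVP in the gas phase, in enthalpy, between the separate, relaxed molecules of the two sides.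

The remaining question is the height of the barrier. Level after level on the same structures (the saddle point and the minima on both sides, from B3LYP-D3(BJ)/def2-SVP), the barrier in enthalpy above the separated molecules in the gas phase reads 11.9 kcal/mol at B3LYP-D3(BJ)/def2-SVP, 15.4 kcal/mol at B3LYP-D3(BJ)/def2-TZVP, 10.4 kcal/mol at PBE0-D3(BJ)/def2-SVP, 18.8 kcal/mol at ωB97M-V/def2-TZVP and 19.4 kcal/mol at M06-2X/def2-TZVP. The blind forecast of 16.5 kcal/mol for the barrier in enthalpy above the separated molecules at M06-2X/def2-TZVP//B3LYP-D3(BJ)/def2-SVP in the gas phase turned out 2.9 kcal/mol too low.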